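Read the two partners the way you read a reagent list. One is `CC[C:2](CC)=[O+:9][O-:7]`: C2 carries two ethyl groups and a double bond to O9, O9 carries a formal plus charge, and O7, joined to O9, carries a formal minus charge. The other is `FC(F)C[OH:3]`, an alcohol: O3 holds H3 and a methylene group, and the carbon next to that methylene carries two fluorines.

The step as drawn is `CC[C:2](CC)=[O+:9][O-:7].FC(F)C[OH:3]>>CC[C:2](CC)([O:9][OH:7])[O:3]CC(F)F`. As drawn, from left to right, this step is an addition of the O-H bond of a single water or alcohol molecule across a carbonyl oxide, computed in the gas phase.

Reading the two sides against each other, C2 ends up holding both O3 and O9, and H3 ends up on O7. C2-O3 forms. O7-H3 forms. O3-H3 breaks. C2-O9 drops to a single bond. The two ethyl groups stay on C2, and the fluorinated chain stays on O3. That leaves plain questions about H3, O3 and C2, taken along the path from the reactant end to the product end.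

For the numbers, energies are given in electronic energy at B3LYP-D3(BJ)/def2-SVP in the gas phase and a barrier is counted from the complex of the two partners, unless something else is named. For the bonds, bond orders are Wiberg bond orders in the IAO basis and charges are IAO charges.

Take H3 and its two oxygens, O3 and O7, along with C2: at 2% of the stretch of the path in which the bonds change, the electronic energy at B3LYP-D3(BJ)/def2-SVP in the gas phase is 7.0 kcal/mol above the complex of the two partners, with C2-O3 at 2.34 Å (bond order 0.09), O7-H3 at 1.64 Å (0.17), O3-H3 at 1.01 Å (0.71).

Where along the passage of H3 from O3 to O7 does the transition state lie? The transition state is reached at 31% of the stretch of the path in which the bonds change. For this step, with O3 joining C2 and H3 passing to O7, the climb comes out in the calculation as an 11.0 kcal/mol barrier at B3LYP-D3(BJ)/def2-SVP in the gas phase, in electronic energy, above the complex of the two partners. Beside it stands an 11.7 kcal/mol barrier at ωB97M-V/def2-TZVP//B3LYP-D3(BJ)/def2-SVP in the gas phase, in electronic energy, above the complex of the two partners.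

How far have C2-O3, O7-H3 and O3-H3 come at the transition state? Judged by how far the bond changes have come at the transition state, 34% on average (under 40% early, over 60% late), the transition state is early; the per cent of the stretch says where it lies on the way, which is another measure.

Do O7-H3 and O3-H3 change together or one after the other? Along the path O7-H3 and O3-H3 change together. O7-H3 and O3-H3 are about equally far along at the transition state.

And how do O3-H3 and C2-O3 stand at the transition state? At the transition state, O3-H3 and C2-O3 are about equally far along.

By what point has each of the three bonds made half of its change? O7-H3 has made half of its change by 34% of the stretch of the path in which the bonds change, O3-H3 has made half of its change by 35% of that stretch, and C2-O3 has made half of its change by 43% of that stretch. Along the path the bonds change in one stage.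

Now look again at H3, O3 and C2: at 50% of the stretch of the path in which the bonds change, the electronic energy at B3LYP-D3(BJ)/def2-SVP in the gas phase is 4.6 kcal/mol above the complex of the two partners, with C2-O3 at 1.93 Å (bond order 0.54), O7-H3 at 1.02 Å (0.68), O3-H3 at 1.53 Å (0.20).

At 50% of that stretch the path is not yet at its end: the energy there lies 25.7 kcal/mol above the minimum at the product end of the path. Over the whole step the calculation gives a -21.1 kcal/mol reaction energy at B3LYP-D3(BJ)/def2-SVP in the gas phase, in electronic energy, between the minima at the two ends of the path.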